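In `COC[S@@+:8]([CH2-:3])[C:2](C)(C)[CH3:1]>>COC[S:8][CH3:3].C[C:2](C)=[CH2:1]`, a methoxymethyl group, a tert-butyl group and the methylene carbon C3 sit on the sulfur S8 of the reactant `[CH2-:3][S@+:8](COC)[C:2](C)(C)[CH3:1]`. The step drawn here, read from left to right, is an alpha',beta elimination of a free sulfonium ylide over five centres, the ylide carbon taking the beta hydrogen, giving an alkene and a sulfide. S8 bears the formal positive charge and C3, with its two hydrogens, the formal negative charge. The tert-butyl group is attached through its quaternary carbon C2, which carries two methyl groups besides the methyl carbon C1, and H1 is one of the three hydrogens on C1. The bond C1-H1 breaks, C3-H1 forms and C2-S8 breaks. C1-C2 rises to a double bond in isobutene, `C=C(C)C`. C3 is now a methyl group on a neutral S8 in methoxymethyl methyl sulfide, `COCSC`. Electronic energies in the gas phase, barriers from the reactant at its lowest located minimum; both levels on geometries from B3LYP-D3(BJ)/def2-SVP. This step's barrier is 8.8 kcal/mol at B3LYP-D3(BJ)/def2-SVP and 17.7 kcal/mol at ωB97M-V/def2-TZVP: it moves by +8.9 kcal/mol. Computed alike, 62 steps of its class show a median move of +9.0 kcal/mol; eight of ten are found in the span from +7.3 kcal/mol to +10.2 kcal/mol: this step lies inside that span. The barrier at B3LYP-D3(BJ)/def2-SVP with the class's median added came within 1.7 kcal/mol of the barrier at ωB97M-V/def2-TZVP in eight of ten or more of these steps: allow for as much on a next step of the class. By themselves this step's two barriers differ by 8.9 kcal/mol; counting the median in, the sum is 17.8 kcal/mol, the distance 0.1 kcal/mol: within the allowance. This step belongs to the 62 steps counted.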